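`C(=O)(N1CCN(CC1)C(c1ccc(F)cc1)c1ccc(F)cc1)CC[C@@H:5]([C:1]([N:3]1[CH2:2]C(=C)C[C@@H:6]1C)=[O:4])[NH2:7]`

C1-N3 is the bond that turns, and that is my answer to your question about what moves in this amide. Here is the molecule: `C(=O)(N1CCN(CC1)C(c1ccc(F)cc1)c1ccc(F)cc1)CC[C@@H:5]([C:1]([N:3]1[CH2:2]C(=C)C[C@@H:6]1C)=[O:4])[NH2:7]`. The step is a rotation about the carbon-nitrogen bond of a tertiary amide. Look first at the nitrogen end. N3 belongs to a pyrrolidine ring and holds two different ring carbons. C2 is a methylene group beside the ring carbon that carries the exocyclic methylidene, and C6 is a ring carbon bearing a methyl group. Now look at the carbonyl end. C1 holds O4 and C5, and C5 bears the amino nitrogen N7 and a side chain. That chain runs through two methylene groups to a second amide, whose nitrogen sits in a piperazine ring. The far nitrogen of that ring carries a carbon with two fluorophenyl rings. The origin of both energies and geometries is the neural network potential OrbMol v2. The drawing stays the same for both forms, which leaves several questions open. Which ring carbon faces O4 in each form? How does the path get from one form to the other? Does the C1-N3 bond stretch on the way, and does N3 keep its shape? Does the turn stay on that bond alone, or does the neighbouring bond join in? How high is the climb, and which form lies lower? Take the geometry first. At the start C2 stands on the side of O4, and at the end C6 does. The torsion angle O4-C1-N3-C6 is about 175° at the start, 56° in the transition structure and about 0° at the end. At the saddle point the torsion O4-C1-N3-C2 comes to -65°; it is about 0° at the start and about 180° at the end. At the transition state both groups on N3 lean toward O4, one on each face of the carbonyl plane. C1-N3 moves from 1.35 Å at the start to 1.43 Å at the saddle and to 1.36 Å at the end. The sum of the three bond angles at N3 goes from 360° at the start to about 330° at the saddle point and to 360° at the end. C1-O4 is 1.23 Å at the start, 1.21 Å in the transition state and 1.23 Å at the end. OrbMol v2 imitates ωB97M-V in def2-TZVPD. Now look at the side chain end of the carbonyl. C1-C5 turns as well on the way. At the transition state the torsion N3-C1-C5-N7 comes to 176°; it is about 140° at the start and about -80° at the end. Values are gas-phase electronic energy, counted from the starting form. The path passes over a saddle point 19.1 kcal/mol above the start. One starting conformer stands behind the barrier. The second minimum sits 6.5 kcal/mol above the first. From there the molecule faces a return barrier of 12.6 kcal/mol. Just one of the two ways over the top was computed.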